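Bonds to make and break, read off `C=C[C:2]#[N+:7][O-:3].COC[CH:8]=[S:1]>>C=C[C:2]1=[N:7][O:3][C@H:8](COC)[S:1]1`: C2-S1 and O3-C8 form, C2-N7 drops to a double bond, and S1-C8 drops to a single bond.

As drawn, from left to right, this step is a 1,3-dipolar cycloaddition of a nitrile oxide to a thiocarbonyl group.

Neither C2-N7 nor S1-C8 comes apart, as each pair of atoms stays bonded on the product side. On the left stand two separate molecules. In the nitrile oxide, C2 carries a vinyl group and a triple bond to N7, N7 carries the formal positive charge, and O3, singly bonded to N7, carries the formal negative charge. The partner is a thioaldehyde: C8 carries a double bond to S1, one hydrogen and a methoxymethyl group. On the right stands one molecule with no formal charges, built on a five-membered ring that runs C2, N7, O3, C8, S1. The vinyl group on C2 now sits beside the ring's carbon-nitrogen double bond. C8 has four different substituents, namely hydrogen, the methoxymethyl group, O3 and S1, and it is drawn as a stereocentre with one defined configuration.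

All energies are electronic energies in the gas phase; by reaction energy is meant the difference between the separate, relaxed molecules of the two sides; both levels are run on one set of geometries, from B3LYP-D3(BJ)/def2-SVP. At M06-2X/def2-TZVP this step's reaction energy is -48.1 kcal/mol; at ωB97M-V/def2-TZVP it is -50.9 kcal/mol: the reaction energy shifts by -2.8 kcal/mol. In this class, with 71 steps counted, the median shift is -3.2 kcal/mol, with eight of ten between -4.5 kcal/mol and -2.2 kcal/mol; among those counted, this step lies inside that span. For a further step in this class, take 3.2 kcal/mol off the value at M06-2X/def2-TZVP, and the result estimates its reaction energy at ωB97M-V/def2-TZVP, give or take 1.3 kcal/mol (how far the span above reaches from its median); it is the shift's spread that the margin measures: how near either level comes to the true value is another matter. Applied to this step, the rule turns -48.1 kcal/mol into -51.3 kcal/mol (less 3.2 kcal/mol); the value computed at ωB97M-V/def2-TZVP is -50.9 kcal/mol, 0.4 kcal/mol away, inside the margin.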